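What could the forecaster see, and what not? It had the structures, the bonds that change, the level and the medium. It had no energy, no length and no charge from the calculation. So we begin where it began, with the drawing: `c1ccc([CH:7]=[N+:3]=[N-:5])cc1.C/[CH:4]=[CH:2]\C=O>>C[C@@H:4]1[N:5]=[N:3][C@H:7](c2ccccc2)[C@@H:2]1C=O`.

The step drawn here, read from left to right, is a 1,3-dipolar cycloaddition of a diazo compound to an alkene. Partner A is `[N-:5]=[N+:3]=[CH:7]c1ccccc1`, which bears N3, N5 and C7, and partner B is `C/[CH:4]=[CH:2]\C=O`, which bears C2 and C4.

What can be read off the drawing alone? C7 carries the phenyl ring and stands at one end of the chain C7, N3, N5. C2 carries the aldehyde group and C4 carries the methyl group. Two bonds form, C7-C2 and N5-C4, and they close the chain onto the alkene. C7-N3 drops to a single bond, and so does C2-C4. The product is a ring of five atoms.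

What could be reasoned from this much? The forecaster reasoned that C7 would be the nucleophilic end of the dipole. It reasoned that the aldehyde group would draw electron density from the alkene. The forecaster judged that pairing C7 with C2 would be an imperfect electronic match. It reasoned that the phenyl group on C7 and the methyl group on C4 would each add a cost. The forecaster concluded that these costs would fix its figure for the barrier.

The forecaster expected C7-C2 to be the shorter of the two forming bonds because two carbon atoms would overlap well. It reasoned that N5-C4 would stay long because the nitrogen end would be a weaker nucleophile and the methyl group would stand in its way. The forecaster expected an early transition state because the dipole would be reactive and the activation of the alkene would be limited. It pictured both forming bonds as still long at that point.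

The first thing to establish is what kind of path this is. The path runs in one stage. At the transition state the reacting atoms form a ring of five atoms, and the carbonyl group on C2 is s-trans, with its oxygen on the side of its bond to C2 away from the double bond C2-C4.

Where do the two new bonds stand at that point? The optimised structure has C7-C2 at 2.31 Å at the transition state. The forecast of 2.22 Å for C7-C2 turned out 0.09 Å too short, which counts as a hit. The second new bond comes out as N5-C4 at 2.07 Å. The forecast of 2.50 Å for N5-C4 turned out 0.43 Å too long. The forecast that C7-C2 would be the shorter forming bond does not hold: N5-C4 is the shorter. For scale, the product has C7-C2 at 1.56 Å at the product end of the path and N5-C4 at 1.49 Å.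

What does the climb cost, and who pays for it? An answer needs a convention. The level is ωB97M-V/def2-TZVP//B3LYP-D3(BJ)/def2-SVP in the gas phase, the energies are given in free energy (low modes after Grimme, 1 M) and a barrier is counted from the complex of the two partners, unless something else is named. Each partner has to change shape, and each then meets the other. The electronic distortion energy of partner A at B3LYP-D3(BJ)/def2-SVP in the gas phase, 22.0 kcal/mol, is larger than that of partner B, 9.1 kcal/mol. Against that stands an electronic interaction energy of -21.1 kcal/mol between the two distorted partners at the transition state at B3LYP-D3(BJ)/def2-SVP in the gas phase.

Which filled orbital faces the closer empty one across the pair? The gap from the HOMO of partner B to the LUMO of partner A at B3LYP-D3(BJ)/def2-SVP, 5.2 eV, is larger than the gap from the HOMO of partner A to the LUMO of partner B at B3LYP-D3(BJ)/def2-SVP, 3.9 eV.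

One question about height remains: how high does the transition state stand over the complex, and how much does that depend on the functional? Level after level on the same structures (the saddle point and the minima on both sides, from B3LYP-D3(BJ)/def2-SVP), the barrier in free energy (low modes after Grimme, 1 M) above the complex of the two partners in the gas phase reads 19.8 kcal/mol at B3LYP-D3(BJ)/def2-SVP, 22.0 kcal/mol at M06-2X/6-311+G(d,p), 20.8 kcal/mol at M06-2X/6-31G(d), 22.7 kcal/mol at ωB97X-D/6-311+G(d,p) and 21.8 kcal/mol at ωB97M-V/def2-TZVP. The blind forecast of 16.0 kcal/mol for the barrier in free energy (low modes after Grimme, 1 M) above the complex of the two partners at ωB97M-V/def2-TZVP//B3LYP-D3(BJ)/def2-SVP in the gas phase turned out 5.8 kcal/mol too low. Past the saddle point, the step ends with a -20.6 kcal/mol reaction energy between the minima at the two ends of the path, in free energy (low modes after Grimme, 1 M) at ωB97M-V/def2-TZVP//B3LYP-D3(BJ)/def2-SVP in the gas phase.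

How far have the bonds come, then? Two definitions must be fixed before that can be answered. The charges are IAO charges and the bond orders are of Wiberg's kind, in the IAO basis, at B3LYP-D3(BJ)/def2-SVP. The forming bonds carry a C7-C2 bond order of 0.30 at the transition state and an N5-C4 bond order of 0.41. Among the bonds already present stand a C7-N3 bond order of 1.26, a C2-C4 bond order of 1.43 and an N5-N3 bond order of 2.21. On the diazo end the path starts from C7 with a charge of -0.22 e at the reactant end of the path and arrives at C7 with a charge of -0.09 e at the transition state. On the alkene the path starts from C2 with a charge of -0.21 e at the reactant end of the path and arrives at C2 with a charge of -0.22 e at the transition state.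

Progress can be put as a share of each bond's whole change. C7-C2 has made 32% of its change in bond order. N5-C4 has made 42% of its change in bond order. On average the two forming bonds stand at 37% of their change in bond order. The pair of bonds has a synchronicity of 0.86 at the transition state.

What remains is the position of the saddle point along the path. The blind forecast that the transition state would be early holds: the transition state is early.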